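Question: for the rearrangement `[H]/N=[CH:4]\[C:6](C)(C[N:2]=[O:5])[OH:3]>>[H]/N=[CH:4]\[N:2](C[C:6](C)=[O:3])[OH:5]`, how high is the barrier, how long are the migrating carbon's two bonds at the saddle point, and where on the path does that saddle point lie?

The forecaster could see the two drawn structures, the list of bonds that change, and the method to be used. It could see no energy, no length and no bond order. The reactant `[H]/N=[CH:4]\[C:6](C)([OH:3])C[N:2]=[O:5]` carries on C6 a methyl group, the hydroxyl group with O3 and H3, the imine carbon C4, and a methylene group that leads on to the nitroso nitrogen N2. In the product `[H]/N=[CH:4]\[N:2]([OH:5])C[C:6](C)=[O:3]` the imine carbon stands on N2. N2-C4 forms and C6-C4 breaks. The hydrogen changes its oxygen as well: O3-H3 breaks and O5-H3 forms. C6-O3 rises to a double bond, and N2-O5 drops to a single bond.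

The forecaster pictured the carbon shift as running across a small ring made of C6, C4, N2 and the methylene carbon. It reasoned that such a path should cost much energy, and that the coupling of the hydrogen transfer to the carbon shift would add to the demand. The forecaster thought that the imine group could help the bridging carbon somewhat. It expected the gain from the new ketone and the new hydroxylamine nitrogen to pull the saddle point toward the reactant side. The forecaster argued that the carbon-carbon bond would have to give way before the carbon-nitrogen bond had much substance, so that the saddle point should stay near the middle. From this it guessed both bonds of C4 to be long and roughly alike, with the forming bond expected to be slightly the shorter.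

Now the geometry of the optimised saddle point, in which the reacting atoms form a ring of six atoms. The forming bond of the migrating carbon appears as N2-C4 at 1.87 Å at the transition state, against N2-C4 at 1.39 Å at the product end of the path. The blind forecast of 1.95 Å for N2-C4 at the transition state came out 0.08 Å too long, which counts as a hit. The bond that C4 gives up stands as C6-C4 at 1.53 Å at the reactant end of the path, and the saddle point has C6-C4 at 1.99 Å at the transition state. For this second distance, the forecast of 2.05 Å for C6-C4 came out 0.06 Å too long, which counts as a hit. The hydrogen is found with O3-H3 at 0.99 Å and O5-H3 at 1.79 Å.

The height of the saddle point comes next, and it needs a convention: unless something else is named, an energy here is an electronic energy at ωB97M-V/def2-TZVP on geometries from B3LYP-D3(BJ)/def2-SVP in the gas phase, and a barrier is counted from the minimum at the reactant end of the path. For the climb the calculation gives a barrier of 45.0 kcal/mol in electronic energy above the minimum at the reactant end of the path at ωB97M-V/def2-TZVP//B3LYP-D3(BJ)/def2-SVP in the gas phase. The blind forecast of 39.0 kcal/mol for the barrier in electronic energy above the minimum at the reactant end of the path at ωB97M-V/def2-TZVP//B3LYP-D3(BJ)/def2-SVP in the gas phase came out 6.0 kcal/mol too low. The other end of the path lies at a reaction energy of -22.3 kcal/mol in electronic energy between the minima at the two ends of the path at ωB97M-V/def2-TZVP//B3LYP-D3(BJ)/def2-SVP in the gas phase.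

What remains is how far each bond has come at the saddle point. A word on the measures: charges are IAO charges and bond orders are Wiberg bond orders in the IAO basis, at B3LYP-D3(BJ)/def2-SVP. For the two bonds of C4, N2-C4 stands at 42% of its change in bond order at the transition state, and C6-C4 stands at 55% of its change in bond order. For the two bonds of H3, O3-H3 stands at 9% of its change in bond order, and O5-H3 stands at 8% of its change in bond order. Along the path C6-C4 changes before O3-H3, and along the path O5-H3 lags behind N2-C4. Over all of them, the four forming and breaking bonds have made 28% of their change in bond order on average at the transition state. As to the place of the saddle point on the path, the blind forecast that the transition state would be central does not hold: the transition state is early.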